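On the side of the nitrile ylide `[CH:7]#[N+:5][CH2-:9]`, only hydrogen sits on the reacting carbons: C7 carries one hydrogen and a triple bond to N5, and C9 is a methylene end beside N5 with the formal negative charge. The alkyne `[CH:6]#[C:3]CC(=O)OC` ends in C6, which bears one hydrogen, while C3 carries a methylene group that links to the methyl ester. The step as drawn is `[CH:7]#[N+:5][CH2-:9].COC(=O)C[C:3]#[CH:6]>>COC(=O)C[C:3]1=[CH:6][CH2:9][N:5]=[CH:7]1`. The step drawn here, read from left to right, is a 1,3-dipolar cycloaddition of a nitrile ylide to an alkyne. Two bonds form, C7-C3 and C9-C6. C3-C6, a triple bond in the alkyne, is a double bond in the product, and so is C7-N5, a triple bond in the nitrile ylide. The product `COC(=O)CC1=CCN=C1` holds a five-membered ring.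

The forecaster reasoned that a nitrile ylide would be high in energy and would bend easily. It thought that the gap between its frontier orbitals would be small. The forecaster assumed that the ester group would exert only a weak inductive pull on the alkyne. From these points the forecaster inferred a value for the barrier above the separated molecules. For the reaction energy, one would expect two pi bonds to give way to two new carbon-carbon bonds. The forecaster reasoned that the charge separation of the dipole would be quenched. It concluded that the step should run strongly downhill.

The level is ωB97M-V/def2-TZVP//B3LYP-D3(BJ)/def2-SVP in the gas phase, the energies are given in electronic energy and a barrier is counted from the separated molecules, unless something else is named. For the saddle point the calculation finds a barrier that comes to 7.4 kcal/mol in electronic energy above the separated molecules at ωB97M-V/def2-TZVP//B3LYP-D3(BJ)/def2-SVP in the gas phase. The blind forecast of 6.0 kcal/mol for the barrier in electronic energy above the separated molecules at ωB97M-V/def2-TZVP//B3LYP-D3(BJ)/def2-SVP in the gas phase lies 1.4 kcal/mol under the calculated value and counts as a hit. Zero-point energy is the first correction, and it brings a barrier that comes to 8.8 kcal/mol in electronic energy with zero-point energy above the separated molecules at ωB97M-V/def2-TZVP//B3LYP-D3(BJ)/def2-SVP in the gas phase. The barrier, counted from the separated molecules, rises by 1.4 kcal/mol when electronic energy with zero-point energy takes the place of electronic energy at B3LYP-D3(BJ)/def2-SVP in the gas phase.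

The next quantity is the heat taken up in the climb to the saddle point at constant pressure, with thermal motion and pressure-volume work counted. On that footing the saddle point has a barrier that comes to 8.2 kcal/mol in enthalpy above the separated molecules at ωB97M-V/def2-TZVP//B3LYP-D3(BJ)/def2-SVP in the gas phase. The barrier, counted from the separated molecules, moves by 0.8 kcal/mol when enthalpy takes the place of electronic energy at B3LYP-D3(BJ)/def2-SVP in the gas phase: the two values count as about the same.

Free energy comes next, with two choices in it: the low modes and the standard state. The harmonic treatment gives a barrier that comes to 20.2 kcal/mol in free energy (harmonic, 1 atm) above the separated molecules at ωB97M-V/def2-TZVP//B3LYP-D3(BJ)/def2-SVP in the gas phase. The barrier, counted from the separated molecules, rises by 12.8 kcal/mol when free energy (harmonic, 1 atm) takes the place of electronic energy at B3LYP-D3(BJ)/def2-SVP in the gas phase. A changed treatment of the low modes gives a barrier that comes to 20.8 kcal/mol in free energy (low modes after Grimme, 1 atm) above the separated molecules at ωB97M-V/def2-TZVP//B3LYP-D3(BJ)/def2-SVP in the gas phase. The other standard state brings a barrier that comes to 18.4 kcal/mol in free energy (harmonic, 1 M) above the separated molecules at ωB97M-V/def2-TZVP//B3LYP-D3(BJ)/def2-SVP in the gas phase and a barrier that comes to 18.9 kcal/mol in free energy (low modes after Grimme, 1 M) above the separated molecules at ωB97M-V/def2-TZVP//B3LYP-D3(BJ)/def2-SVP in the gas phase.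

Now for where the step leads. The path ends in a reaction energy of -92.3 kcal/mol in electronic energy between the minima at the two ends of the path at ωB97M-V/def2-TZVP//B3LYP-D3(BJ)/def2-SVP in the gas phase. Beside it stands a reaction energy of -88.0 kcal/mol in electronic energy between the minima at the two ends of the path at B3LYP-D3(BJ)/def2-SVP in the gas phase. The step also has a reaction energy of -96.7 kcal/mol in electronic energy between the separate, relaxed molecules of the two sides at ωB97M-V/def2-TZVP//B3LYP-D3(BJ)/def2-SVP in the gas phase. The blind forecast of -68.0 kcal/mol for the reaction energy in electronic energy between the separate, relaxed molecules of the two sides at ωB97M-V/def2-TZVP//B3LYP-D3(BJ)/def2-SVP in the gas phase lies 28.7 kcal/mol over the calculated value.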